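`C[C:6](=O)[O:1]/[CH:9]=[C:5](/Cl)[C:7](C)=[O:8]>>C[C:6](=O)[O:8]/[C:7](C)=[C:5](/Cl)[CH:9]=[O:1]`

`C[C:6](=O)[O:1]/[CH:9]=[C:5](/CC#N)[C:7](C)=[O:8]>>C[C:6](=O)[O:8]/[C:7](C)=[C:5](/CC#N)[CH:9]=[O:1]`

The two reactions shown share their class: either one, taken from left to right as drawn, is a 1,5-shift of an acyl group between the two oxygens of an enol ester of a 1,3-dicarbonyl compound.

The single change between the two structures: the chloro member has a chlorine atom on C5 where the cyanomethyl member has a cyanomethyl group. The rest of the drawing reads alike in both members. Left-hand side: an enol ester, with the acetyl carbon C6 bonded to O1, O1 on the alkene carbon C9, C9 double-bonded to C5, and C5 bonded to C7, the carbonyl carbon of a methyl ketone whose oxygen is O8. Right-hand side: the acetyl carbon C6 sits on O8, O8 sits on C7, the carbon with the methyl group, and O1 is the oxygen of an aldehyde at C9. O8-C6 forms and O1-C6 breaks. C7-C5 rises to a double bond, and so does C9-O1. O8-C7 drops to a single bond, and so does C5-C9. In the chloro member the chlorine atom is bonded directly to C5 on each side, on an atom whose bonds change. In the cyanomethyl member the methylene carbon is the atom on C5 on each side, and the cyano group lies one carbon further off.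

Reaction energies are ranked with their signs, the more negative being the lower, and not ranked at 1.0 kcal/mol or less apart; gas phase and electronic energy are common to the four reaction energies; right-hand side less left-hand side, taken between the reactant and the product, each at its lowest located minimum: that is either member's reaction energy; the same structures, those optimised at B3LYP-D3(BJ)/def2-SVP, are used at both levels.

At B3LYP/def2-SVP the reaction energy of the chloro member is 2.3 kcal/mol and that of the cyanomethyl member 4.6 kcal/mol: the chloro member is lower in reaction energy by 2.3 kcal/mol.

Taken at B3LYP-D3(BJ)/def2-SVP, the reaction energy is 0.6 kcal/mol in the chloro member's case and 3.8 kcal/mol in the cyanomethyl member's; the chloro member's reaction energy is the lower of the two, by 3.2 kcal/mol.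

Subtracting the chloro member's reaction energy from the cyanomethyl member's gives the energy of a formal exchange: the cyanomethyl member's reaction forwards, the chloro member's backwards.

On going from B3LYP/def2-SVP to B3LYP-D3(BJ)/def2-SVP the reaction energy of the chloro member shifts by -1.7 kcal/mol, the one of the cyanomethyl member by -0.8 kcal/mol: the difference goes from +2.3 kcal/mol to +3.2 kcal/mol, a change of 0.9 kcal/mol.

For 311 pairs from 235 reactions of the class, one reaction energy shifts by 0.6 kcal/mol and a pair's difference by 0.3 kcal/mol (median sizes); in eight pairs out of ten the difference changes by 1.0 kcal/mol at most; for the 104 pairs that can be ranked at B3LYP/def2-SVP, the ranking at B3LYP-D3(BJ)/def2-SVP is the same in 61, reversed in 2 and too close to call in 41; this pair was itself counted.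

For a pair of the class that was not counted, the difference at B3LYP/def2-SVP serves as the estimate at B3LYP-D3(BJ)/def2-SVP, to within 1.0 kcal/mol eight times out of ten; the ranking is kept in 61 of 104 ranked pairs; single reaction energies are shifted at least twice as much, 0.6 kcal/mol against 0.3 kcal/mol in the median; the 1.0 kcal/mol reflects how the differences scatter, not how accurate either level is.

In this pair the difference changes by 0.9 kcal/mol, within the rule's 1.0 kcal/mol; at B3LYP/def2-SVP as at B3LYP-D3(BJ)/def2-SVP, the lower reaction energy belongs to the chloro member.

How often such an estimate holds was counted on some computed cases of the class; for further cases it may hold less often.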